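The structure is `O=C(O)c1cn(C2CC2)c2c(cc([N+](=O)[O-])[c:7]([N:8]3[CH2:3][C@@H:9]([c:2]4ccccc4)[N:10]([CH3:6])[CH2:5][CH2:4]3)[n:1]2)c1=O`. At one end of the drawing a carboxylic acid stands on a ring that also holds a ketone and a nitrogen carrying a cyclopropane ring. That ring is fused to a pyridine ring, whose nitrogen is N1. Next to N1 lies C7, and a nitro group stands on the neighbouring ring carbon. C7 is bonded to N8 of a piperazine, and the piperazine runs on through C3, C9, N10, C5 and C4 back to N8. A phenyl group is attached to C9 through C2, and a methyl group, C6, is attached to N10. The moving part is the chain C5-C4-N8-C3-C9-N10, which is the piperazine itself.

The motion is a piperazine ring passing out of its chair. The chair is the one in which C2 on C9 is equatorial and C6 on N10 is equatorial. Both energies and geometries stem from OrbMol v2, a neural network potential.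

The forecaster began from the ring's best arrangement and reasoned that leaving the chair forced torsions around the ring through eclipsing, at a cost resembling that of a saturated carbon ring. It then judged that N8, bonded to an electron-poor pyridine ring with a neighbouring nitro group, gave up its lone pair to that ring and was flattened, which weakened the torsions around N8 and let the eclipsing passage centre there. The nitro group and N1 were taken to hold the aryl plane somewhat twisted while leaving most of the conjugation intact. N10 was read as a pyramidal amine able to adjust during the motion, and its carbon–nitrogen bonds were thought to carry cheaper torsions than carbon–carbon bonds, which eased the passage further. The gauche phenyl and methyl were weighed next: a twist form could open their angle, yet it pushed one of them toward a flagpole-like or pseudo-axial place and cost the phenyl its comfortable orientation, for a slight net penalty. On these grounds the forecaster placed the barrier a little beneath the plain ring value and the twist-boat about where that ring puts it.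

The potential approximates ωB97M-V in def2-TZVPD. From the chair the ring goes over to a boat-like form. The ring's puckering amplitude goes from 0.56 Å in the chair to 0.55 Å at the top of the barrier and to 0.72 Å in the boat-like form. The total of the bond angles around N10 moves from about 330° through 344° at the top of the barrier to about 340°. The twist about N8-C7 (zero when flat) is about 25° at the top of the barrier. Counting starts at the starting minimum, in gas-phase electronic energy. The path crosses a saddle point 10.7 kcal/mol above the start. The path started from a single initial conformer. On the barrier the forecaster said 9.0 kcal/mol, which is 1.7 kcal/mol too low. The second minimum sits 6.2 kcal/mol above the first. The forecast of 5.5 kcal/mol for end minus start ended up 0.7 kcal/mol too low. The boat-like form faces 4.5 kcal/mol for the reverse step. The other chair lies beyond this step and was not computed.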